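Bonds to make and break in `COC[C:6]1=[CH:4][CH2:7][S:3](=O)(=O)[C@@H:9]1c1ccccc1>>COC/[C:6]([CH:4]=[CH2:7])=[CH:9]\c1ccccc1.O=[S:3]=O`: C7-S3 and C9-S3 break, and no new bond forms between atoms that were apart. The left side is a ring of five atoms: S3, C7, C4, C6, C9. S3 carries its two oxygens, C7 is a plain methylene, C4 has one hydrogen and a double bond to C6, C6 bears the methoxymethyl group, and C9 bears the phenyl ring and is the stereocentre. With S3 gone as sulfur dioxide, the four ring carbons have to rearrange their pi bonds. C7-C4 rises to a double bond, C6-C9 rises to a double bond, and C4-C6 drops to a single bond. The open chain on the right has C4 and C7 as a vinyl arm on C6, and C9 is now a doubly bonded carbon carrying the phenyl ring. The step drawn here, read from left to right, is a cheletropic loss of sulfur dioxide from a 3-sulfolene to a diene.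

Questions for later me: how high does the saddle point stand over this sulfolene, how far does that number differ from one level to the next, and what is the energy of the whole step? The saddle point and the minima on both sides were optimised at B3LYP-D3(BJ)/def2-SVP in gas phase. Every other level below is a single point on those structures. Bookkeeping for everything here: energies are given in electronic energy at B3LYP-D3(BJ)/def2-SVP in the gas phase, unless something else is named, and a barrier is counted from the reactant at its lowest located minimum.

I note the shifts ahead of the barriers themselves, each one counted from the optimisation level. Basis set alone: in electronic energy in the gas phase, the change from B3LYP-D3(BJ)/def2-SVP to B3LYP-D3(BJ)/def2-TZVP//B3LYP-D3(BJ)/def2-SVP raises the barrier, counted from the reactant at its lowest located minimum, by 4.6 kcal/mol. Change the functional, keep that basis set: in electronic energy in the gas phase, the change from B3LYP-D3(BJ)/def2-SVP to M06-2X/def2-TZVP//B3LYP-D3(BJ)/def2-SVP raises the barrier, counted from the reactant at its lowest located minimum, by 11.0 kcal/mol. Once again with another functional: in electronic energy in the gas phase, the change from B3LYP-D3(BJ)/def2-SVP to PBE0-D3(BJ)/def2-TZVP//B3LYP-D3(BJ)/def2-SVP raises the barrier, counted from the reactant at its lowest located minimum, by 12.0 kcal/mol. And again: in electronic energy in the gas phase, the change from B3LYP-D3(BJ)/def2-SVP to ωB97M-V/def2-TZVP//B3LYP-D3(BJ)/def2-SVP raises the barrier, counted from the reactant at its lowest located minimum, by 13.9 kcal/mol. The final level differs in both functional and basis set: in electronic energy in the gas phase, the change from B3LYP-D3(BJ)/def2-SVP to ωB97X-D/6-311+G(d,p)//B3LYP-D3(BJ)/def2-SVP raises the barrier, counted from the reactant at its lowest located minimum, by 9.1 kcal/mol.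

Now the barriers themselves, in the same order of levels, with the optimisation level at the head. Keeping the structures of the saddle point and of the minima on both sides as B3LYP-D3(BJ)/def2-SVP gave them, the barrier in electronic energy above the reactant at its lowest located minimum in the gas phase is 18.4 kcal/mol at B3LYP-D3(BJ)/def2-SVP, 23.0 kcal/mol at B3LYP-D3(BJ)/def2-TZVP, 29.4 kcal/mol at M06-2X/def2-TZVP, 30.4 kcal/mol at PBE0-D3(BJ)/def2-TZVP, 32.2 kcal/mol at ωB97M-V/def2-TZVP and 27.5 kcal/mol at ωB97X-D/6-311+G(d,p).

And the energy of the whole step? The calculation has a reaction energy of 9.8 kcal/mol in electronic energy between the separate, relaxed molecules of the two sides at B3LYP-D3(BJ)/def2-SVP in the gas phase, and beside it a reaction energy of 13.0 kcal/mol in electronic energy between the separate, relaxed molecules of the two sides at B3LYP-D3(BJ)/def2-TZVP//B3LYP-D3(BJ)/def2-SVP in the gas phase. Then come a reaction energy of 17.1 kcal/mol in electronic energy between the separate, relaxed molecules of the two sides at M06-2X/def2-TZVP//B3LYP-D3(BJ)/def2-SVP in the gas phase and a reaction energy of 24.8 kcal/mol in electronic energy between the separate, relaxed molecules of the two sides at PBE0-D3(BJ)/def2-TZVP//B3LYP-D3(BJ)/def2-SVP in the gas phase. The remaining two entries are a reaction energy of 19.0 kcal/mol in electronic energy between the separate, relaxed molecules of the two sides at ωB97M-V/def2-TZVP//B3LYP-D3(BJ)/def2-SVP in the gas phase and a reaction energy of 13.9 kcal/mol in electronic energy between the separate, relaxed molecules of the two sides at ωB97X-D/6-311+G(d,p)//B3LYP-D3(BJ)/def2-SVP in the gas phase.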